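`CC[C:4](=[C:5]=[O:1])[C:10](C)=[O:3].C1C[C:7](=[O:2])C1`

Two bonds have to be made here, O3-C7 and C5-O2, and the reaction to read them from is `CC[C:4](=[C:5]=[O:1])[C:10](C)=[O:3].C1C[C:7](=[O:2])C1>>CC[C:4]1=[C:10](C)[O:3][C:7]2(CCC2)[O:2][C:5]1=[O:1]`. No bond breaks outright; the other bonds involved stay between the same atoms. The two partners are `CCC(=C=O)C(C)=O` and cyclobutanone, `O=C1CCC1`, and the product is `CCC1=C(C)OC2(CCC2)OC1=O`. As drawn, from left to right, this step is a [4+2] cycloaddition of an alpha-oxoketene with a carbonyl compound to a 1,3-dioxin-4-one.

Now atom by atom, for my own later use. Start with the partner that brings four of the new ring's atoms. C4 holds three things: an ethyl group, C5 and C10. C5 carries C4 and O1 and nothing else. C10 is the carbonyl carbon of an acetyl group: it bears a methyl group and O3. The stretch that reacts in this molecule is O3, C10, C4 and C5, four atoms in a row.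

The other partner gives two atoms, C7 and O2. C7 is the carbonyl carbon of the four-membered ring, flanked by two ring methylene groups, and O2 is its oxygen. None of C4, C5, C7 and C10 bears a hydrogen.

O3 ends up on C7, and O2 ends up on C5. Counting round the product: C4, C10, O3, C7, O2, C5, and back to C4, a six-membered ring. Around that ring the changes run as drawn: O3-C10 drops to a single bond, C10-C4 rises to a double bond, C4-C5 drops to a single bond, and C7-O2 drops to a single bond. C5-O1 is drawn double on both sides, a carbonyl in the ketene and a carbonyl in the product.

Check the substituents in the product. C4 still bears the ethyl group and C10 still bears the methyl group, and these two carbons are the ends of the ring double bond. C7 now belongs to two rings, the new six-membered one and the four-membered one, with O3 and O2 both on it. C5 ends with three neighbours: C4, O1 and O2.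

How far a bond has come means the share that it has made of its change in Wiberg bond order between the path's two ends; energies are electronic, at B3LYP-D3(BJ)/def2-SVP, in the gas phase, counted from the complex of the two partners. 9.6 kcal/mol up to the saddle point, -22.7 kcal/mol from end to end of the path. The saddle point in numbers: O3-C7 2.27 Å (bond order 0.12) and C5-O2 1.99 Å (bond order 0.27). On the mean the two forming bonds have come 20% of their way at the saddle point; the 136 steps of its class computed alike show a median of 24%, eight of ten between 19% and 32%: this step lies at the lower edge of that span, within a point of its end. Up to a reaction energy of -22.6 kcal/mol, their median, these steps make up the more downhill half, with saddle points at a median of 22%; the other half at 27%: in this class the bonds have come less far at the saddle points of the more downhill steps; this step is of the more downhill half. Its class beside two others computed alike, in the order of their median reaction energies; each gives that median and the median of how far the bonds have come at the saddle points: a 1,3-dipolar cycloaddition of a nitrile sulfide to a nitrile, 55 steps: -51.7 kcal/mol, 20%; this step's class, 136 steps: -22.6 kcal/mol, 24%; a loss of carbon monoxide from a furan-2,3-dione to an alpha-oxoketene, 307 steps: +19.0 kcal/mol, 68%. On a next step of this step's class allow for 8 points to either side of the class's median: eight of ten or more of its steps lie within that; less far the more downhill that next step is.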